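I start from the bonds to be made and broken, in the step as drawn: `COc1ccc(/[C:1](=[N:3]\C)[N:6]=[N+:8]=[N-:9])cc1>>COc1ccc(-[c:1]2[n:3](C)[n:9][n:8][n:6]2)cc1`. N3-N9 forms. Nothing breaks as drawn. In the computed bond orders, C1-N6 goes up, and N3-C1 and N8-N9 go down.

I read the atoms next. N3 carries the methyl group and is double-bonded to C1. C1 also carries the methoxy-substituted benzene ring and N6. N6, N8 and N9 make a chain, and N9 is its end. The new bond joins that end to N3. The product has a five-membered ring of C1, N3, N9, N8 and N6.

As drawn, from left to right, this step is an azide-tetrazole ring closure.

Now I fix the ground. The saddle point and the minima on both sides were optimised at B3LYP-D3(BJ)/def2-SVP. Every other level here is a single point on those geometries. I have three open questions. How high is the barrier at each level? What is the reaction energy at each level? How far does each level stand from the geometry's own?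

Energies are given in electronic energy at B3LYP-D3(BJ)/def2-SVP in the gas phase, unless something else is named, and a barrier is counted from the reactant at its lowest located minimum.

I take the geometry's own level to begin with. The step faces a barrier in electronic energy above the reactant at its lowest located minimum at B3LYP-D3(BJ)/def2-SVP in the gas phase that comes to 12.8 kcal/mol. Between the two sides I write down a -18.3 kcal/mol reaction energy in electronic energy between the separate, relaxed molecules of the two sides at B3LYP-D3(BJ)/def2-SVP in the gas phase. That is my reference for every shift.

I stay with the same basis set for two levels. I take the first of them now. The saddle point lies at a barrier in electronic energy above the reactant at its lowest located minimum at B3LYP/def2-SVP//B3LYP-D3(BJ)/def2-SVP in the gas phase that comes to 13.4 kcal/mol. For the two sides I note a -18.0 kcal/mol reaction energy in electronic energy between the separate, relaxed molecules of the two sides at B3LYP/def2-SVP//B3LYP-D3(BJ)/def2-SVP in the gas phase. How far is that from my reference? Set against B3LYP-D3(BJ)/def2-SVP, B3LYP/def2-SVP//B3LYP-D3(BJ)/def2-SVP moves the barrier, counted from the reactant at its lowest located minimum, by 0.6 kcal/mol, which counts as about the same, both in electronic energy in the gas phase.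

Then I turn to the second of them. The step now has a barrier in electronic energy above the reactant at its lowest located minimum at PBE0-D3(BJ)/def2-SVP//B3LYP-D3(BJ)/def2-SVP in the gas phase that comes to 13.3 kcal/mol. The two sides come out with a -23.2 kcal/mol reaction energy in electronic energy between the separate, relaxed molecules of the two sides at PBE0-D3(BJ)/def2-SVP//B3LYP-D3(BJ)/def2-SVP in the gas phase. I check the shift. Set against B3LYP-D3(BJ)/def2-SVP, PBE0-D3(BJ)/def2-SVP//B3LYP-D3(BJ)/def2-SVP moves the barrier, counted from the reactant at its lowest located minimum, by 0.5 kcal/mol, which counts as about the same, both in electronic energy in the gas phase.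

Two levels form a pair, with one name and two basis sets. I begin the pair now. Here the step has a barrier in electronic energy above the reactant at its lowest located minimum at M06-2X/6-31G(d)//B3LYP-D3(BJ)/def2-SVP in the gas phase that comes to 14.5 kcal/mol. I record a -24.8 kcal/mol reaction energy in electronic energy between the separate, relaxed molecules of the two sides at M06-2X/6-31G(d)//B3LYP-D3(BJ)/def2-SVP in the gas phase. Again I set it against my reference. Set against B3LYP-D3(BJ)/def2-SVP, M06-2X/6-31G(d)//B3LYP-D3(BJ)/def2-SVP raises the barrier, counted from the reactant at its lowest located minimum, by 1.7 kcal/mol, both in electronic energy in the gas phase.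

The other member of the pair comes next. The same saddle point now stands at a barrier in electronic energy above the reactant at its lowest located minimum at M06-2X/def2-TZVP//B3LYP-D3(BJ)/def2-SVP in the gas phase that comes to 16.6 kcal/mol. The two sides give a -21.0 kcal/mol reaction energy in electronic energy between the separate, relaxed molecules of the two sides at M06-2X/def2-TZVP//B3LYP-D3(BJ)/def2-SVP in the gas phase. I write down its shift as well. Set against B3LYP-D3(BJ)/def2-SVP, M06-2X/def2-TZVP//B3LYP-D3(BJ)/def2-SVP raises the barrier, counted from the reactant at its lowest located minimum, by 3.8 kcal/mol, both in electronic energy in the gas phase.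

One level remains. I ask it the same three questions. The step has a barrier in electronic energy above the reactant at its lowest located minimum at ωB97X-D/def2-TZVP//B3LYP-D3(BJ)/def2-SVP in the gas phase that comes to 15.0 kcal/mol. For the two sides I get a -22.3 kcal/mol reaction energy in electronic energy between the separate, relaxed molecules of the two sides at ωB97X-D/def2-TZVP//B3LYP-D3(BJ)/def2-SVP in the gas phase. The last shift closes my list. Set against B3LYP-D3(BJ)/def2-SVP, ωB97X-D/def2-TZVP//B3LYP-D3(BJ)/def2-SVP raises the barrier, counted from the reactant at its lowest located minimum, by 2.2 kcal/mol, both in electronic energy in the gas phase.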